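`C1C[N+:5]([O-:9])=[CH:1]C1.C/[CH:7]=[CH:2]/C`

Start with the ring of five reacting atoms in which the bonds change: C1, N5, O9, C2 and C7. Each of them has to be found in the drawing: `C1C[N+:5]([O-:9])=[CH:1]C1.C/[CH:7]=[CH:2]/C>>C[C@@H:7]1[C@@H:1]2CCC[N:5]2[O:9][C@H:2]1C`. The step drawn here, read from left to right, is a 1,3-dipolar cycloaddition of a nitrone to an alkene.

Check the left partner, `C1C[N+:5]([O-:9])=[CH:1]C1`, atom by atom. N5 stands in a ring, carries a formal positive charge and holds O9, which carries a formal negative charge. C1 is the ring carbon joined to N5 by the double bond, and it bears one hydrogen. The three methylene groups of that ring take no part in the drawn change. The other partner, `C/[CH:7]=[CH:2]/C`, offers C7 and C2, joined by a double bond, each with one methyl group and one hydrogen.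

Now the right side, `C[C@@H:7]1[C@@H:1]2CCC[N:5]2[O:9][C@H:2]1C`. There C7 is bonded to C1 and O9 to C2, so a new ring closes through C1, N5, O9, C2 and C7, and both formal charges are gone. N5 stays bonded to C1 and O9, and the methyl groups stay on C7 and C2. Each of C1, C2 and C7 is drawn with a fixed configuration. Two bonds form: C1-C7 and O9-C2. C1-N5 drops to a single bond, and C7-C2 drops to a single bond.

A sceptic settles the terms ahead of any number: the level is B3LYP-D3(BJ)/def2-SVP in the gas phase, the energies are given in electronic energy and a barrier is counted from the complex of the two partners, unless something else is named, and by bond order is meant the Wiberg bond order in the IAO basis.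

The atom pairs to check are C1 with C7 and O9 with C2. How far apart do they stand near the top of the path? Once 49% of the stretch of the path in which the bonds change lies behind, the electronic energy at B3LYP-D3(BJ)/def2-SVP in the gas phase has come to 17.0 kcal/mol above the complex of the two partners; C1-C7 measures 2.19 Å (bond order 0.39), O9-C2 measures 2.08 Å (0.35).

Where, exactly, does the transition state lie? The transition state lies at 51% of the stretch of the path in which the bonds change.

How high is that saddle point? The calculation finds a 17.1 kcal/mol barrier at B3LYP-D3(BJ)/def2-SVP in the gas phase, in electronic energy, above the complex of the two partners. A second calculation gives a 20.4 kcal/mol barrier at ωB97M-V/def2-TZVP//B3LYP-D3(BJ)/def2-SVP in the gas phase, in electronic energy, above the complex of the two partners.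

Does bond order call this transition state early, central or late? The two forming bonds have made 40% of their change in bond order at the transition state, on average: by that measure (under 40% early, over 60% late) it is central; where it lies on the way, in per cent of the stretch, is another measure.

The path has a single stage.

And what do C1-C7 and O9-C2 measure once the top lies behind? Once 98% of the stretch of the path in which the bonds change lies behind, the electronic energy at B3LYP-D3(BJ)/def2-SVP in the gas phase has come to 12.3 kcal/mol below the complex of the two partners; C1-C7 measures 1.63 Å (bond order 0.93), O9-C2 measures 1.54 Å (0.87). At 98% of that stretch the path is not yet at its end: the energy there lies 8.3 kcal/mol above the minimum at the product end of the path. The whole step has a reaction energy of -20.6 kcal/mol at B3LYP-D3(BJ)/def2-SVP in the gas phase, in electronic energy, between the minima at the two ends of the path.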